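Which number do I quote as the barrier of this step?

Let us begin with the drawing: `CC[N+:6](=[CH2:7])[O-:9].C[C:1](C)=[CH:8]C(F)F>>CC[N:6]1[CH2:7][C:1](C)(C)[C@@H:8](C(F)F)[O:9]1`. On the left, N6 carries an ethyl group and a formal positive charge, O9 on it carries the negative charge, and C7 is a methylene end. In the alkene, C1 bears two methyl groups, while C8 bears a hydrogen and the difluoromethyl group. Two bonds must form: C7-C1 forms, and O9-C8 forms. C7-N6 and C1-C8 each drop to a single bond, and the product holds a ring of five atoms. As drawn, from left to right, this step is a 1,3-dipolar cycloaddition of a nitrone to an alkene. The saddle point is the endo one, with difluoromethyl as the reference group.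

There is one saddle point, and your question splits in two. Which kind of energy do we count in? From which starting point do we count?

Let us fix our terms: unless something else is named, an energy here is an electronic energy at ωB97M-V/def2-TZVP on geometries from B3LYP-D3(BJ)/def2-SVP in the gas phase and a barrier is counted from the separated molecules. For this saddle point the calculation gives a barrier of 14.4 kcal/mol at ωB97M-V/def2-TZVP//B3LYP-D3(BJ)/def2-SVP in the gas phase, in electronic energy, above the separated molecules.

Now walk through the kinds of energy. With zero-point energy the step has a barrier of 16.1 kcal/mol at ωB97M-V/def2-TZVP//B3LYP-D3(BJ)/def2-SVP in the gas phase, in electronic energy with zero-point energy, above the separated molecules. Enthalpy brings a barrier of 15.3 kcal/mol at ωB97M-V/def2-TZVP//B3LYP-D3(BJ)/def2-SVP in the gas phase, in enthalpy, above the separated molecules. In free energy the step has a barrier of 29.8 kcal/mol at ωB97M-V/def2-TZVP//B3LYP-D3(BJ)/def2-SVP in the gas phase, in free energy (harmonic, 1 atm), above the separated molecules.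

The treatment of low modes after Grimme gives each vibration an entropy between that of a harmonic oscillator and that of a free rotor, nearer the rotor the softer the vibration is, and it leaves zero-point energy and enthalpy harmonic. With that treatment the step has a barrier of 30.2 kcal/mol at ωB97M-V/def2-TZVP//B3LYP-D3(BJ)/def2-SVP in the gas phase, in free energy (low modes after Grimme, 1 atm), above the separated molecules.

The standard state is the next thing to change. The harmonic treatment then gives a barrier of 27.9 kcal/mol at ωB97M-V/def2-TZVP//B3LYP-D3(BJ)/def2-SVP in the gas phase, in free energy (harmonic, 1 M), above the separated molecules. The treatment of low modes then gives a barrier of 28.3 kcal/mol at ωB97M-V/def2-TZVP//B3LYP-D3(BJ)/def2-SVP in the gas phase, in free energy (low modes after Grimme, 1 M), above the separated molecules.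

What about the starting point? The two partners also form a complex, and that minimum at the reactant end of the path is a zero of its own. Start the count there and the step has a barrier of 21.3 kcal/mol at ωB97M-V/def2-TZVP//B3LYP-D3(BJ)/def2-SVP in the gas phase, in electronic energy, above the complex of the two partners. In free energy the calculation has a barrier of 25.8 kcal/mol at ωB97M-V/def2-TZVP//B3LYP-D3(BJ)/def2-SVP in the gas phase, in free energy (harmonic, 1 atm), above the complex of the two partners.

How far apart do the two zeros lie? Counted from the complex of the two partners the barrier in electronic energy at B3LYP-D3(BJ)/def2-SVP in the gas phase is 9.6 kcal/mol higher than counted from the separated molecules. Keep basis-set superposition in mind: with a double-zeta basis, partners that sit close use each other's basis functions, so the complex and the saddle point both come out a few kcal/mol too low relative to the separated molecules.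

Where does the step lead? The calculation finds a -19.0 kcal/mol reaction energy at B3LYP-D3(BJ)/def2-SVP in the gas phase, in electronic energy, between the minima at the two ends of the path. The step has a -24.2 kcal/mol reaction energy at ωB97M-V/def2-TZVP//B3LYP-D3(BJ)/def2-SVP in the gas phase, in electronic energy, between the minima at the two ends of the path.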